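`Clc1ccccc1[C:5]1(c2ccccc2Cl)[N:4]=[N:7][CH2:2][S:6]1`

Two ortho-chlorophenyl groups sit on C5 of the reactant, and that carbon is bonded in the ring to N4 and S6; on the other side of the sulfur stands C2, a methylene end that also carries N7: `Clc1ccccc1[C:5]1(c2ccccc2Cl)[N:4]=[N:7][CH2:2][S:6]1>>Clc1ccccc1[C-:5](c1ccccc1Cl)[S+:6]=[CH2:2].[N:4]#[N:7]`. The step drawn here, read from left to right, is a loss of dinitrogen from a 2,5-dihydro-1,3,4-thiadiazole to a reactive thiocarbonyl ylide, which goes on to a thiirane in the Barton-Kellogg olefination. The reactant is a neutral five-membered ring made of C5, N4, N7, C2 and S6, and it holds one double bond, between the two nitrogens. C5 has no hydrogen: its four bonds go to the two aryl rings, N4 and S6. Each chlorine stands on an aryl carbon adjacent to the one bonded to C5, so neither chlorine is on a reacting atom. S6 carries no substituent of its own and has just its two ring bonds. The two nitrogens carry no hydrogen and no formal charge. Two bonds break in this step: C2-N7 and N4-C5. That cuts the ring open at two places and frees the two nitrogens as one molecule, in which N7-N4 rises to a triple bond. The other fragment is an open chain, the ylide, in which C2-S6 rises to a double bond. There S6 bears a formal positive charge and C5 a formal negative charge. Both barriers start from the reactant at its lowest located minimum; B3LYP-D3(BJ)/def2-SVP, gas phase, is the level of geometries, harmonic frequencies and energies alike; in this class one molecule passes through the saddle point. A barrier with zero-point energy is the electronic barrier plus the change in the energy that vibrations retain at absolute zero. On this step a correction of -2.3 kcal/mol links the electronic barrier, 19.9 kcal/mol, to the barrier with zero-point energy, 17.6 kcal/mol. The median of the corrections over 36 counted steps of this class is -2.5 kcal/mol; between -2.8 kcal/mol and -2.3 kcal/mol lie four of five; the step told here lies at the upper end of that range. On a further step of the class take 2.5 kcal/mol off the electronic barrier and keep a margin of 0.3 kcal/mol: that held in at least four of five counted steps. On this step the rule predicts 17.4 kcal/mol, the calculation finds 17.6 kcal/mol, 0.2 kcal/mol away, inside the margin.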